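`O=[C:8]=[C:4](F)F.CC[C:7]#[C:3]C(=O)C(F)(F)F`

Two bonds have to be made, C4-C3 and C8-C7, in the step `O=[C:8]=[C:4](F)F.CC[C:7]#[C:3]C(=O)C(F)(F)F>>CC[C:7]1=[C:3](C(=O)C(F)(F)F)[C:4](F)(F)[C:8]1=O`. C4-C8, the carbon-carbon double bond of `O=[C:8]=[C:4](F)F`, drops to a single bond. C7-C3, drawn as a triple bond in `CC[C:7]#[C:3]C(=O)C(F)(F)F`, stands as a double bond in the product. The reacting atoms carry different groups. C4 holds two fluorine atoms, and C8 holds the oxygen atom, which stays on it as the ring carbonyl. C7 holds the ethyl group, and C3 holds the trifluoroacetyl group. Each end of the ketene therefore pairs with one particular end of the alkyne: the fluorinated carbon C4 binds C3, the carbon with the trifluoroacetyl group, and the carbonyl carbon C8 binds C7, the carbon with the ethyl group. The product `CCC1=C(C(=O)C(F)(F)F)C(F)(F)C1=O` holds a ring of four carbon atoms.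

As drawn, from left to right, this step is a [2+2] cycloaddition of a ketene with an alkyne to a cyclobutenone.

How high is the saddle point that connects these two molecules with the ring? And is that height one number, or does it depend on how the energy of the same structures is evaluated? What follows is electronic energy at ωB97M-V/def2-TZVP on geometries from B3LYP-D3(BJ)/def2-SVP in the gas phase, with each barrier counted from the separated molecules, wherever nothing else is named. The step has a barrier of 10.2 kcal/mol at ωB97M-V/def2-TZVP//B3LYP-D3(BJ)/def2-SVP in the gas phase, in electronic energy, above the separated molecules.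

Now the structures stay fixed while the energy is evaluated anew. Level after level on the same structures (the saddle point and the minima on both sides, from B3LYP-D3(BJ)/def2-SVP), the barrier in electronic energy above the separated molecules in the gas phase reads 4.4 kcal/mol at B3LYP-D3(BJ)/def2-SVP, 2.1 kcal/mol at B3LYP-D3(BJ)/6-31G(d), 7.7 kcal/mol at B3LYP-D3(BJ)/def2-TZVP, 10.4 kcal/mol at M06-2X/def2-TZVP and 10.2 kcal/mol at ωB97M-V/def2-TZVP. What does each change amount to, set against the level that supplied the geometries? In the first comparison, going from B3LYP-D3(BJ)/def2-SVP to B3LYP-D3(BJ)/6-31G(d)//B3LYP-D3(BJ)/def2-SVP, in electronic energy in the gas phase, lowers the barrier, counted from the separated molecules, by 2.3 kcal/mol. In the second, going from B3LYP-D3(BJ)/def2-SVP to B3LYP-D3(BJ)/def2-TZVP//B3LYP-D3(BJ)/def2-SVP, in electronic energy in the gas phase, raises the barrier, counted from the separated molecules, by 3.3 kcal/mol. In the third, going from B3LYP-D3(BJ)/def2-SVP to M06-2X/def2-TZVP//B3LYP-D3(BJ)/def2-SVP, in electronic energy in the gas phase, raises the barrier, counted from the separated molecules, by 6.0 kcal/mol.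

Where does the step lead, once C4-C3 and C8-C7 exist? The ring closure carries a -65.7 kcal/mol reaction energy at B3LYP-D3(BJ)/def2-SVP in the gas phase, in electronic energy, between the minima at the two ends of the path. The same step carries a -67.6 kcal/mol reaction energy at ωB97M-V/def2-TZVP//B3LYP-D3(BJ)/def2-SVP in the gas phase, in electronic energy, between the minima at the two ends of the path.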